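Study note, reaction as drawn: `C1[C@H](CSc2nc(c(C#N)[c:1](n2)[Cl:3])-c2occc2)O1.[n-:8]1cccc1>>c1ccc[n:8]1-[c:1]1nc(nc(-c2occc2)c1C#N)SC[C@@H]1OC1.[Cl-:3]`.

The forecaster thought C1 looked strongly activated. It reasoned that the negative charge arriving at C1 would spread onto both ring nitrogens and the cyano group. The forecaster pictured the pyrrolide as a delocalized but bare nucleophile. The forecaster judged chloride a much weaker base than the pyrrolide, and it expected the step to be clearly downhill. It reasoned that so good a leaving group and so electron-poor a ring should place the transition state early. At that transition state the new C1-N8 bond should be long next to a finished bond, and C1-Cl3 should be only moderately stretched. The forecaster assumed the two partners would be held together by electrostatic attraction before any bond changes. It reasoned that reaching the transition state would cost some of that favourable orientation and would disturb the ring. It judged that the strong activation should keep this cost in check.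

Back to what the drawing itself shows. The step is an attack by an anionic nucleophile on an aromatic carbon that carries a halogen. C1-N8 forms and C1-Cl3 breaks. The central ring of the substrate is six-membered with two nitrogens. C1 bears Cl3 and is bonded to a ring nitrogen and to the ring carbon with the cyano group. The furan ring and the sulfur side chain with its epoxide stand on other ring carbons. N8 is the anionic nitrogen of the pyrrolide.

Now for what the calculation says. OrbMol v2 (a neural network potential) supplied the geometries and energies. A note for later: barriers count from the partners' complex, as gas-phase free energy (298 K, 1 atm, low modes after Grimme), unless said otherwise.

How high is the climb? The computation gives a 3.1 kcal/mol barrier, and the blind forecast of 8.0 kcal/mol for the barrier ended up 4.9 kcal/mol too high. The step as a whole comes with a reaction energy of -32.7 kcal/mol, from one end of the path to the other, where the products remain together as one complex. The path began from a single initial conformer.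

On to the geometry, with one more convention: GFN2-xTB gave charges and Wiberg bond orders. The product has a C1-N8 separation of 1.39 Å at the end of the path. The computed saddle point has C1-N8 at 2.26 Å at the saddle point, and the forecast of 1.95 Å for C1-N8 proved 0.31 Å too short. The same structure shows a bond order of 0.26 for C1-N8. The bond to chlorine there has a bond order of 0.97 for C1-Cl3. The reactant has C1-Cl3 measuring 1.73 Å in the path's first minimum. The saddle point has C1-Cl3 measuring 1.73 Å in the transition structure, and the guess of 1.90 Å for C1-Cl3 ended up 0.17 Å too long. The potential imitates ωB97M-V/def2-TZVPD. A fit to DFT on related steps lowered the energy of the saddle point by three tenths of a kcal/mol.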